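Let us begin with what we have drawn on the board: `c12C=C(/[CH:1]=[CH:8]/C(N3CCCCC3)=O)CCc2cc(c(c1)OC)OC.[CH:4]1[CH:5]=[CH:6]C[CH:9]=1>>C1[C@H:6]2[C@H:1](C3=Cc4c(cc(OC)c(OC)c4)CC3)[C@@H:8](C(N3CCCCC3)=O)[C@@H:9]1[CH:4]=[CH:5]2`. On the left, C1 and C8 are the two carbons of an alkene. C8 carries the carbonyl of an amide whose nitrogen sits in a piperidine ring, and C1 is joined to a ring alkene carbon of a bicycle with two methoxy groups on its benzene ring. Beside it lies the cyclopentadiene, with double bonds C6-C5 and C4-C9. Comparing the two sides, we see C1-C6 and C8-C9 form as new bonds. C1-C8 becomes a single bond, C6-C5 and C4-C9 drop to single bonds, and C5-C4 rises to a double bond.

Read left to right, the step is a Diels-Alder reaction.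

Before we look at any result, let us hear the forecast. The forecaster was given the structures, the bonds that change, the method and what was asked, but no number. The forecaster reasoned that the piperidine amide should be a weak acceptor because nitrogen donation reduces the pull of the carbonyl. The forecaster expected the group on C1 to cost some access to the alkene and to sacrifice conjugation. It argued that these costs should raise the barrier. Against this, the forecaster expected the extended conjugation to narrow the orbital gap. It concluded with a single figure for the electronic barrier.

On the geometry, the forecaster reasoned that C1 should be the more electrophilic end of the alkene, so C1-C6 should run ahead of C8-C9. It also thought that C1 should be harder to reach. The forecaster argued that the substituent on C1 should stabilise developing character there if C8 bonded first, and that this should reduce the asynchrony. The forecaster therefore expected C1-C6 to come out shorter than C8-C9 in the transition structure.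

Now we turn to the calculation. The coordinates and energies were obtained with OrbMol v2 (a neural network potential). The potential stands in for ωB97M-V with def2-TZVPD. A small network trained on similar steps at the potential's target DFT level corrected geometries and energies alike. The scale is gas-phase electronic energy, from the separated molecules.

Comparing the two sides of the board, we have a reaction energy of -27.9 kcal/mol between the separate, relaxed molecules of the two sides. How high is the climb? We find an activation barrier of 12.0 kcal/mol. The blind guess of 15.0 kcal/mol for the barrier lies 3.0 kcal/mol over the calculated value. One initial conformer underlies the barrier.

Next we ask how far each bond has changed at the saddle point. GFN2-xTB supplied both the charges and the Wiberg bond orders. The two new bonds appear as C1-C6 with a bond order of 0.28 at the saddle point and C8-C9 with a bond order of 0.35. On the alkene we read C1-C8 with a bond order of 1.42. Around the diene carbons we read C6-C5 with a bond order of 1.48, C5-C4 with a bond order of 1.40 and C4-C9 with a bond order of 1.44.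

Now for the distances. For reference, the product has a C1-C6 length of 1.57 Å at the path's end and C8-C9 at 1.57 Å at the path's end. The saddle point has C1-C6 at 2.26 Å. The guess of 2.18 Å for C1-C6 is 0.08 Å shorter than the calculated value. On the other side of the new ring we find a C8-C9 separation of 2.15 Å at the transition state. The forecast of 2.29 Å for C8-C9 is 0.14 Å longer than the calculated value. The guess that C1-C6 would come out shorter than C8-C9 did not hold. The carbonyl group on the alkene lies away from the diene (exo), and the other approach is not told here.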